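The question: what becomes of the bonds in the step `C1CO[B:3]([CH2:1][CH:5]=[CH2:4])O1.[CH2:6]=[O:2]>>C1CO[B:3]([O:2][CH2:6][CH2:4][CH:5]=[CH2:1])O1`, and what does the calculation give for its two sides?

The ring of atoms in which the bonds change has six members, B3, C1, C5, C4, C6 and O2, and they come from two molecules. One is `C=CCB1OCCO1`, an allyl boronic ester of ethylene glycol. The other is `C=O`, formaldehyde. The product side holds one molecule, `C=CCCOB1OCCO1`, a borate ester with a butenyloxy chain on boron.

As drawn, from left to right, this step is an allylboration of an aldehyde.

In the boronic ester, the allyl chain is attached to B3 through its methylene end C1; C5 is the middle carbon of the chain, and C4 is the methylene end that C5 holds by a double bond. B3 also carries the two oxygen atoms of a five-membered ring. In formaldehyde, C6 is double-bonded to O2, and C6 and C4 each carry two hydrogen atoms and no substituent.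

On the product side two bonds are new: C4-C6 forms between the allyl chain and the formaldehyde carbon, and B3-O2 forms between boron and the formaldehyde oxygen. C1-B3 breaks, which takes the chain off boron at C1. C4-C5 drops to a single bond, C5-C1 rises to a double bond, and O2-C6 drops to a single bond. The chain is now bound to boron through O2, and C1 is its terminal methylene.

Each reaction energy is the difference between the separate, relaxed molecules of the two sides: what the product side has, less what the reactant side has; the geometries, the harmonic frequencies and the energies all come from one level, B3LYP-D3(BJ)/def2-SVP in the gas phase; in this class two molecules become one. This step's reaction energy is -49.0 kcal/mol in electronic energy and -43.8 kcal/mol with zero-point energy: a correction of +5.2 kcal/mol. Zero-point energy is what vibrations hold even at absolute zero; one molecule made from two has more vibrations than the two had together. Over all 22,029 computed steps in which two molecules become one, whatever their class, none larger than 28 non-hydrogen atoms, the corrections have their median at +4.5 kcal/mol; +3.4 kcal/mol to +5.6 kcal/mol holds four in five; for a step whose class is not counted, that gives: electronic reaction energy plus 4.5 kcal/mol, margin 1.1 kcal/mol. That margin comes from the classes counted, most of them cycloadditions, and holds less often outside them. Within the class, over 98 counted steps, the correction has its median at +4.0 kcal/mol; +3.3 kcal/mol to +4.6 kcal/mol holds four of five; this step's own correction lies over that range. To estimate the reaction energy with zero-point energy of a further step of this class, add 4.0 kcal/mol to its electronic reaction energy and allow 0.7 kcal/mol (how far that range reaches from its median); what the margin covers is the correction's spread, not the error of a reaction energy. Worked on this step, the rule by the count of molecules gives -44.5 kcal/mol; computed: -43.8 kcal/mol; 0.7 kcal/mol apart, inside the count's margin of 1.1 kcal/mol. With the class known, -49.0 kcal/mol plus 4.0 kcal/mol comes to -45.0 kcal/mol, which leaves 1.2 kcal/mol to the computed -43.8 kcal/mol, outside the class's margin of 0.7 kcal/mol; of the two the rule by the count of molecules lands nearer.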